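`O=[C:3]1[CH2:9][CH2:7][N:1]1c1cccc(C(F)(F)F)c1`

Two bonds have to break, C9-C3 and C7-N1, in `O=[C:3]1[CH2:9][CH2:7][N:1]1c1cccc(C(F)(F)F)c1>>O=[C:3]=[N:1]c1cccc(C(F)(F)F)c1.[CH2:9]=[CH2:7]`. No pair of atoms needs a new connection: C9 and C7 are already neighbours, as are N1 and C3. C9-C7 rises to a double bond, and N1-C3 rises to a double bond. Read along the drawn structure, the four-membered ring of `O=[C:3]1[CH2:9][CH2:7][N:1]1c1cccc(C(F)(F)F)c1` holds N1, C3, C9 and C7. C3 is the carbonyl carbon and keeps its oxygen, while C7 and C9 are the two methylene groups. N1 carries the benzene ring with the trifluoromethyl group in the meta position, and this ring stays attached to N1 in the product. As drawn, from left to right, this step is a [2+2] cycloreversion of a beta-lactam to an alkene and an isocyanate.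

The saddle point and the minima on both sides were optimised at B3LYP-D3(BJ)/def2-SVP. The levels M06-2X/def2-TZVP and PBE0-D3(BJ)/def2-TZVP are single points on those geometries. How high is the saddle point above the reactant, and what does each single-point level do to that number? What follows is electronic energy at B3LYP-D3(BJ)/def2-SVP in the gas phase wherever nothing else is named, with each barrier counted from the reactant at its lowest located minimum.

The shifts come ahead of the barriers themselves. For the first single point, set against B3LYP-D3(BJ)/def2-SVP, M06-2X/def2-TZVP//B3LYP-D3(BJ)/def2-SVP raises the barrier, counted from the reactant at its lowest located minimum, by 2.4 kcal/mol, both in electronic energy in the gas phase. For the second, set against B3LYP-D3(BJ)/def2-SVP, PBE0-D3(BJ)/def2-TZVP//B3LYP-D3(BJ)/def2-SVP raises the barrier, counted from the reactant at its lowest located minimum, by 2.0 kcal/mol, both in electronic energy in the gas phase. With both shifts stated, the barriers can be set out one by one: keeping the structures of the saddle point and of the minima on both sides as B3LYP-D3(BJ)/def2-SVP gave them, the barrier in electronic energy above the reactant at its lowest located minimum in the gas phase is 58.2 kcal/mol at B3LYP-D3(BJ)/def2-SVP, 60.6 kcal/mol at M06-2X/def2-TZVP and 60.2 kcal/mol at PBE0-D3(BJ)/def2-TZVP.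

One question remains: what separates the two sides of the reaction once the products have parted? For `O=C1CCN1c1cccc(C(F)(F)F)c1` set against `O=C=Nc1cccc(C(F)(F)F)c1` and `C=C`, the calculation gives a reaction energy of 21.8 kcal/mol in electronic energy between the separate, relaxed molecules of the two sides at B3LYP-D3(BJ)/def2-SVP in the gas phase. Next comes a reaction energy of 19.8 kcal/mol in electronic energy between the separate, relaxed molecules of the two sides at M06-2X/def2-TZVP//B3LYP-D3(BJ)/def2-SVP in the gas phase. The same pair of sides then carries a reaction energy of 25.5 kcal/mol in electronic energy between the separate, relaxed molecules of the two sides at PBE0-D3(BJ)/def2-TZVP//B3LYP-D3(BJ)/def2-SVP in the gas phase.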